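What sits on the reacting atoms in `FC[C:3]#[CH:2].Cl[B:5](Cl)[Cl:1]>>FC/[C:3](=[CH:2]/[B:5](Cl)Cl)[Cl:1]`? C2 is the end of the alkyne and carries a hydrogen. C3 carries the fluoromethyl group. B5 carries three chlorine atoms, and Cl1 is one of them. Two bonds must form, C2-B5 and C3-Cl1, and one must break, B5-Cl1. As drawn, from left to right, this step is a haloboration of an alkyne, boron and the halogen adding to one side over four centres.

What could be said of the climb from these structures alone? One would expect the empty orbital on boron to engage the triple bond early. The forecaster reasoned that the fluoromethyl group should weaken the alkyne as a nucleophile and should disfavour positive charge at C3. The barrier should then lie somewhat above that of an unsubstituted alkyl alkyne. The forecaster assumed that the intervening methylene should soften this effect. The forecaster reasoned that two strong new single bonds should outweigh a weaker pi bond and one boron-chlorine bond. The step should therefore run downhill, and the fluoromethyl group should erode the gain slightly.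

One saddle point can be quoted in several ways, so a convention has to come first. Here, energies are given in electronic energy at ωB97M-V/def2-TZVP//B3LYP-D3(BJ)/def2-SVP in the gas phase, unless something else is named, and a barrier is counted from the separated molecules. For this saddle point the calculation finds a barrier in electronic energy above the separated molecules at ωB97M-V/def2-TZVP//B3LYP-D3(BJ)/def2-SVP in the gas phase that comes to 18.0 kcal/mol. The blind forecast of 16.0 kcal/mol for the barrier in electronic energy above the separated molecules at ωB97M-V/def2-TZVP//B3LYP-D3(BJ)/def2-SVP in the gas phase came out 2.0 kcal/mol too low, which counts as a hit.

Is that count tied to its starting point? The two partners also form a complex at the start of the path, a minimum that can serve as a zero of its own. The same saddle point has a barrier in electronic energy above the complex of the two partners at ωB97M-V/def2-TZVP//B3LYP-D3(BJ)/def2-SVP in the gas phase that comes to 21.6 kcal/mol. How far apart do the two zeros lie? Counted from the complex of the two partners the barrier in electronic energy at B3LYP-D3(BJ)/def2-SVP in the gas phase is 5.6 kcal/mol higher than counted from the separated molecules. Keep basis-set superposition in mind: with a double-zeta basis, partners that sit close use each other's basis functions, so the complex and the saddle point both come out a few kcal/mol too low relative to the separated molecules.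

What happens when the structures stay fixed and the method changes? On the geometries optimised at B3LYP-D3(BJ)/def2-SVP, the saddle point's and those of the minima on both sides, the barrier in electronic energy above the separated molecules in the gas phase comes to 13.9 kcal/mol at B3LYP-D3(BJ)/def2-SVP, 18.6 kcal/mol at B3LYP/6-31G(d), 12.1 kcal/mol at B3LYP-D3(BJ)/6-31G(d) and 18.0 kcal/mol at ωB97M-V/def2-TZVP. Set against the geometry's own level, going from B3LYP-D3(BJ)/def2-SVP to B3LYP/6-31G(d)//B3LYP-D3(BJ)/def2-SVP, in electronic energy in the gas phase, raises the barrier, counted from the separated molecules, by 4.7 kcal/mol. In the same comparison, going from B3LYP-D3(BJ)/def2-SVP to B3LYP-D3(BJ)/6-31G(d)//B3LYP-D3(BJ)/def2-SVP, in electronic energy in the gas phase, lowers the barrier, counted from the separated molecules, by 1.8 kcal/mol.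

And what does a surrounding continuum do? For the first solvent, going from the gas phase to a conductor-like polarizable continuum model of toluene at B3LYP-D3(BJ)/def2-SVP, in electronic energy, lowers the barrier, counted from the separated molecules, by 1.4 kcal/mol, while going from the gas phase to the SMD (solvation model based on density) continuum model of toluene at B3LYP-D3(BJ)/def2-SVP, in electronic energy, lowers the barrier, counted from the separated molecules, by 1.6 kcal/mol. For the second, going from the gas phase to a conductor-like polarizable continuum model of acetonitrile at B3LYP-D3(BJ)/def2-SVP, in electronic energy, lowers the barrier, counted from the separated molecules, by 2.7 kcal/mol, while going from the gas phase to the SMD (solvation model based on density) continuum model of acetonitrile at B3LYP-D3(BJ)/def2-SVP, in electronic energy, lowers the barrier, counted from the separated molecules, by 3.3 kcal/mol.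

Where does the step lead? The step has a reaction energy of -21.9 kcal/mol in electronic energy between the separate, relaxed molecules of the two sides at ωB97M-V/def2-TZVP//B3LYP-D3(BJ)/def2-SVP in the gas phase. As for the overall energy, the blind forecast of -30.0 kcal/mol for the reaction energy in electronic energy between the separate, relaxed molecules of the two sides at ωB97M-V/def2-TZVP//B3LYP-D3(BJ)/def2-SVP in the gas phase came out 8.1 kcal/mol too low. The path has a reaction energy of -18.3 kcal/mol in electronic energy between the minima at the two ends of the path at ωB97M-V/def2-TZVP//B3LYP-D3(BJ)/def2-SVP in the gas phase. The optimisation level gives a reaction energy of -20.5 kcal/mol in electronic energy between the minima at the two ends of the path at B3LYP-D3(BJ)/def2-SVP in the gas phase.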